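`C=C[N:4]=[N+:3]=[N-:1].CS(=O)(=O)[C:6](C)=[CH2:7]`

Start with the bonds you have to make: N4-C7 and N1-C6, in `C=C[N:4]=[N+:3]=[N-:1].CS(=O)(=O)[C:6](C)=[CH2:7]>>C=C[N:4]1[N:3]=[N:1][C@@:6](C)(S(C)(=O)=O)[CH2:7]1`. As drawn, no bond breaks outright. Instead, N4-N3 drops to a single bond, and so does C7-C6.

Now read the two molecules atom by atom. On the left you have `C=C[N:4]=[N+:3]=[N-:1]`: a vinyl group sits on N4, N3 in the middle carries the formal positive charge, and N1 at the end of the chain carries the formal negative charge. The other molecule is `CS(=O)(=O)[C:6](C)=[CH2:7]`. Its carbon-carbon double bond joins C7, a bare methylene end, to C6, which holds a methyl group and a methylsulfonyl group.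

Next, follow the labels round `C=C[N:4]1[N:3]=[N:1][C@@:6](C)(S(C)(=O)=O)[CH2:7]1`. N4 is bound to N3, N3 to N1, N1 to C6, C6 to C7, and C7 back to N4, so a ring of five atoms closes. The nitrogen chain supplies three of those ring atoms, and the two alkene carbons supply the rest. Each end of the chain meets one carbon: N4 goes to the methylene end C7, and N1 goes to C6. The vinyl group stays on N4, and N3 and N1 stand joined by a double bond in the ring. C7 keeps its two hydrogens, and C6 ends up with four different neighbours: N1, C7, the methyl group and the methylsulfonyl group.

As drawn, from left to right, this step is a 1,3-dipolar cycloaddition of an azide to an alkene.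

Let us walk along the path now, starting from the reactant end. Unless something else is named, barriers are counted from the complex of the two partners and given in electronic energy, in the gas phase, at B3LYP-D3(BJ)/def2-SVP. Bond orders are Wiberg bond orders in the IAO basis. Keep your eye on the pairs N4 with C7 and N1 with C6. 1% into the stretch of the path in which the bonds change, the electronic energy at B3LYP-D3(BJ)/def2-SVP in the gas phase stands at 11.1 kcal/mol above the complex of the two partners; N4-C7 is 2.51 Å long (bond order 0.06), N1-C6 is 2.73 Å long (0.04).

Where does the transition state lie? 44% of the stretch of the path in which the bonds change lies before the transition state.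

And how high does it stand? The climb comes out as a 19.5 kcal/mol barrier in electronic energy above the complex of the two partners at B3LYP-D3(BJ)/def2-SVP in the gas phase. Beside it stands a 23.6 kcal/mol barrier in electronic energy above the complex of the two partners at ωB97M-V/def2-TZVP//B3LYP-D3(BJ)/def2-SVP in the gas phase.

How far have the two forming bonds changed at the transition state? At the transition state the two forming bonds stand, on average, at 33% of their change in bond order; under 40% counts as early and over 60% as late, so it is early; the per cent of the stretch measures something else, the place on the way. The path has a single stage.

Go on towards the ring, and look once more at N4-C7 and N1-C6. 96% into the stretch of the path in which the bonds change, the electronic energy at B3LYP-D3(BJ)/def2-SVP in the gas phase stands at 12.8 kcal/mol below the complex of the two partners; N4-C7 is 1.57 Å long (bond order 0.91), N1-C6 is 1.62 Å long (0.90). The path goes on beyond the point at 96% of that stretch: the energy there is still 11.0 kcal/mol above the minimum at the product end of the path. The calculation gives a -23.8 kcal/mol reaction energy in electronic energy between the minima at the two ends of the path at B3LYP-D3(BJ)/def2-SVP in the gas phase.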